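Begin at the reactant end of the path, before any bond has started to change. You are looking at a benzene ring that carries an aldehyde and an allyl ether, and this is the whole change as drawn: `O=C[c:5]1ccc[c:4]([O:10][CH2:8][CH:6]=[CH2:2])[cH:9]1>>O=C[C:5]1=CC=C[C:4](=[O:10])[C@H:9]1[CH2:2][CH:6]=[CH2:8]`. The step drawn here, read from left to right, is a Claisen-type [3,3]-sigmatropic rearrangement of an allyl vinyl or allyl aryl ether, sulfide or amine.

What do you have on the left? The reactant is `[CH2:2]=[CH:6][CH2:8][O:10][c:4]1ccc[c:5](C=O)[cH:9]1`, and its ring bears two groups in a meta relationship: a formyl group on C5 and an allyloxy group on C4. Follow the chain outward. The ether oxygen O10 stands on C4, and from O10 the chain runs through the methylene carbon C8 to C6, which bears one hydrogen, and on to the terminal methylene carbon C2. C6 and C2 share the double bond of the chain, which carries no further substituent. Now look between the two substituted ring carbons. There you find C9, which bears a hydrogen and has the oxygen-bearing C4 on one side and the formyl-bearing C5 on the other.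

Which bonds must form and break? C9-C2 forms, joining the ring to the terminal carbon of the chain, and O10-C8 breaks. That is one bond made and one bond lost, and the other changes run through the atoms between them. C4-O10 rises to a double bond, so the ether oxygen becomes a ketone oxygen. C8-C6 rises to a double bond and C6-C2 drops to a single bond, so the double bond of the chain has moved along it. In the ring, C9-C4 drops to a single bond, and C5-C9 drops to a single bond.

What stands on the right? The product is `[CH2:8]=[CH:6][CH2:2][C@@H:9]1[C:4](=[O:10])C=CC=[C:5]1C=O`, a cyclohexadienone in which the benzene ring is gone. C9 is now a saturated carbon that bears its hydrogen and the allyl group, attached through C2. Its neighbours are the ketone carbon C4 and C5, which still bears the formyl group.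

And the shape between the two ends? At the saddle point, six of the seven labelled atoms, C9, C2, C6, C8, O10 and C4, form a ring in a boat shape, and C5 lies outside it, with the changing bond C5-C9.

Counted from the minimum at the reactant end of the path, the energies are electronic, at B3LYP-D3(BJ)/def2-SVP in the gas phase; how far a bond has come is measured by the share made of its change in Wiberg bond order from end to end of the path. The barrier comes to 36.5 kcal/mol, the reaction energy to +11.7 kcal/mol. The saddle point in numbers: C9-C2 2.24 Å (bond order 0.35) and O10-C8 2.17 Å (bond order 0.26). At the saddle point the two forming and breaking bonds have come 55% of their way on the mean; its class, 2,117 steps computed alike, has a median of 44%, with eight of ten from 37% to 54%: this step lies at the upper edge of that span, within a point of its end. These steps split at their median reaction energy, -16.3 kcal/mol: the more downhill half has its saddle points at a median of 41%, the other half at 46%: in this class the bonds have come less far at the saddle points of the more downhill steps; this step is of the less downhill half. Over 87 classes computed alike the classes' saddle points lie at a median of 27% in the most downhill third of the classes, by their median reaction energies (-107.9 kcal/mol to -31.5 kcal/mol), of 39% in the middle third and of 51% in the third at the uphill end (-9.5 kcal/mol to +39.7 kcal/mol); this step's class, at -16.3 kcal/mol, stands in the middle third; for related steps textbooks know this direction, the more downhill the earlier the saddle point, as the Hammond postulate. In this step's class the bonds have come within 10 points of the class's median in eight of ten or more of the steps: so much to allow for on a next step of the class; less far the more downhill that next step is.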